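Every bond, every ring and the one stereocentre stay the same on both sides of this step, and only the relative orientation of the rings on the central bond changes. The molecule is `[C@@H]1(NC(c2c([NH:1]1)c(cc(Cl)c2)C)=O)[c:9]1c[nH][n:4][c:6]1-[c:3]1[cH:2]ccc2[c:8]1[cH:7]ccc2`. A benzene ring carrying a methyl group and a chlorine is fused to a dihydroquinazolinone ring, which holds N1, an amide nitrogen and a carbonyl group. The methyl group sits on the benzene carbon beside the one bearing N1. The ring carbon between the nitrogens carries a pyrazole through C9, and C6 of that pyrazole carries a naphthalene through C3.

What happens here is a biaryl-type turn through the plane. The axis is C6-C3, with the pyrazole at one end and the naphthalene at the other. The energies and geometries are those of a neural network potential named OrbMol v2. Around C6-C3, N4 is bare, C9 bears a branched alkyl carbon, C2 bears a hydrogen and C8 belongs to a fused ring. That alkyl carbon is the stereocentre of the dihydroquinazolinone ring, and it is bonded to N1. The hydrogen on C2 is H2, while H7 sits on the naphthalene carbon bonded to C8, in the neighbouring ring.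

The drawing leaves several questions open. How far does the twist travel? Which edges of the rings pass each other? Which atoms meet at the top of the barrier? Do the axis and the angle at C6 change much? How much energy does the passage cost, and where does the end lie relative to the start?

The geometry comes first. The twist about C6-C3 passes from about 85° in the starting form to 0° at the top of the barrier and to about 85° in the final form. At the top of the barrier C9 faces C2 and N4 faces C8. The passage with C9 facing C8 was not computed. The torsion angle C9-C6-C3-C8 measures 180° at the top of the barrier. On the edge where C9 faces C2, the closest contact at the top of the barrier is N1···H2 at 2.29 Å. On the edge where N4 faces C8, the closest contact at the top of the barrier is N4···H7 at 2.11 Å. The potential imitates ωB97M-V with def2-TZVPD. C6-C3 measures 1.49 Å at the top of the barrier, against 1.48 Å in the starting form and 1.48 Å in the final form. The angle N4-C6-C3 reads 121° at the top of the barrier, against 122° in the starting form and 122° in the final form.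

The energies complete the answer. Numbers mean gas-phase electronic energy, counted from the first minimum, where nothing else is named. The starting form crosses by a climb of 7.1 kcal/mol in electronic energy to the saddle point, which corresponds to a barrier of 8.4 kcal/mol in free energy at 298 K, low modes treated after Grimme. One starting conformer underlies the barrier. The end lies 2.0 kcal/mol above the start in electronic energy. In free energy at 298 K, end minus start is 1.8 kcal/mol. The final form then faces a barrier of 5.1 kcal/mol in electronic energy for the way back.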